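`[CH:4]#[N+:6][S-:3].CN(C)C(=O)[CH:9]=[C:5](C)C`

C4-C9 and S3-C5 are the two bonds to be made in `[CH:4]#[N+:6][S-:3].CN(C)C(=O)[CH:9]=[C:5](C)C>>CN(C)C(=O)[C@@H:9]1[CH:4]=[N:6][S:3][C:5]1(C)C`. The step drawn here, read from left to right, is a 1,3-dipolar cycloaddition of a nitrile sulfide to an alkene.

The nitrile sulfide is a chain of three heavy atoms: C4, N6 and S3. C4 carries one hydrogen and is drawn with a triple bond to N6. N6 carries the formal positive charge, and S3, at the other end of the chain, carries the formal negative charge. The two ends of this chain, C4 and S3, are the atoms that take up new bonds.

The alkene has its double bond between C9 and C5, and its two carbons are substituted differently. C9 carries one hydrogen and the dimethylamide group, attached through the carbonyl carbon. C5 carries two methyl groups and no hydrogen. The labels fix the pairing: C4 bonds to C9, the carbon with the amide group, and S3 bonds to C5, the carbon with the two methyl groups.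

No bond is lost outright. C9-C5 drops to a single bond. C4-N6 is drawn triple on the left of the arrow and double on the right. The bond between the nitrogen and the sulfur stays in place, and the amide group and the methyl groups stay as drawn.

What is new in the product is a five-membered ring of C9, C4, N6, S3 and C5. It carries no formal charges, and C9 is now a stereocentre.

Counted from the separated molecules; in this class two molecules meet at the saddle point; all at B3LYP-D3(BJ)/def2-SVP in the gas phase, the geometries and harmonic frequencies too. Zero-point energy is what a molecule's vibrations keep at absolute zero; a barrier takes in its change from starting point to saddle point. The barrier goes from 5.4 kcal/mol in electronic energy to 6.9 kcal/mol with zero-point energy: by +1.5 kcal/mol. Over 491 counted reactions of the class: a median of +1.0 kcal/mol, +0.7 kcal/mol to +1.3 kcal/mol for four in five. For a further reaction of the class: its electronic barrier plus 1.0 kcal/mol, margin 0.3 kcal/mol: enough in at least four of five counted reactions. 5.4 kcal/mol plus 1.0 kcal/mol makes 6.4 kcal/mol; computed: 6.9 kcal/mol; the gap, 0.5 kcal/mol, lies outside the margin.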